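`O=C/[CH:1]=[CH:7]\[CH2:4][O:5][C:8]#[N:6]`

What is drawn comes first. C1 carries the aldehyde group and a double bond to C7. C7 is joined to C4, a methylene carbon. C4 carries O5. O5 is joined to C8, and C8 is triple-bonded to N6. So a cyano group sits on O5. I write the reaction down: `O=C/[CH:1]=[CH:7]\[CH2:4][O:5][C:8]#[N:6]>>O=C[C@H:1]([N:6]=[C:8]=[O:5])[CH:7]=[CH2:4]`. N6-C1 forms. O5-C4 breaks. C4-C7 rises to a double bond. C7-C1 drops to a single bond. C8-O5 rises to a double bond. C8-N6 drops from a triple to a double bond. The step drawn here, read from left to right, is a [3,3]-sigmatropic rearrangement of an allylic cyanate or thiocyanate to an isocyanate or isothiocyanate. The reacting atoms form a ring of six atoms at the transition state, and in that transition state the aldehyde carbonyl group is s-cis to the reacting C7-C1 double bond.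

The forecaster reasoned that turning the cyanate into the isocyanate should release energy. The forecaster reasoned that the aldehyde would lose its conjugation with the C7-C1 double bond. It thought this loss would cost part of that gain and push the barrier up. It judged that the transition state should sit midway between the two ends. The forecaster reasoned that the aldehyde would make C1 electron poor. That should work against positive character building on the allyl unit as O5-C4 loosens. It expected N6-C1 to trail O5-C4 along the path. It pictured one smooth passage over a single saddle, with no intermediate.

Time to walk the path. Unless something else is named, an energy here is an electronic energy at B3LYP-D3(BJ)/def2-SVP in the gas phase and a barrier is counted from the minimum at the reactant end of the path. By bond order is meant the Wiberg bond order in the IAO basis. I fix on N6-C1 and O5-C4. 1% of the way along the stretch of the path in which the bonds change, the electronic energy at B3LYP-D3(BJ)/def2-SVP in the gas phase lies 7.4 kcal/mol above the minimum at the reactant end of the path; N6-C1 measures 2.78 Å (bond order 0.02), O5-C4 measures 1.53 Å (0.80). Where does the transition state lie? 30% of the stretch of the path in which the bonds change lies before the transition state. How high is it? The calculation gives a barrier of 21.0 kcal/mol at ωB97M-V/def2-TZVP//B3LYP-D3(BJ)/def2-SVP in the gas phase, in electronic energy, above the minimum at the reactant end of the path. The climb along the path itself comes out as a barrier of 16.3 kcal/mol at B3LYP-D3(BJ)/def2-SVP in the gas phase, in electronic energy, above the minimum at the reactant end of the path. The blind forecast of 26.0 kcal/mol for the barrier in electronic energy above the minimum at the reactant end of the path at B3LYP-D3(BJ)/def2-SVP in the gas phase lies 9.7 kcal/mol over the calculated value. I turn to the place of that saddle point. The blind forecast that the transition state would be central does not hold: early or late is judged here by the bond orders: on average the two forming and breaking bonds have come 38% of their way at the transition state (early under 40%, late over 60%), which makes it early; the place on the way, in per cent of the stretch, is a second measure. Do the bonds change together or one after the other? The blind forecast that O5-C4 would change before N6-C1 along the path holds: along the path O5-C4 changes before N6-C1. I pin that down bond by bond. O5-C4 is half changed at 25% of the stretch of the path in which the bonds change, and N6-C1 is half changed at 57% of that stretch. The blind forecast that the path would run in one stage holds: the path has a single stage. I go on to N6-C1 and O5-C4 again. 50% of the way along the stretch of the path in which the bonds change, the electronic energy at B3LYP-D3(BJ)/def2-SVP in the gas phase lies 11.7 kcal/mol above the minimum at the reactant end of the path; N6-C1 measures 2.10 Å (bond order 0.39), O5-C4 measures 2.33 Å (0.13). At 50% of that stretch the path is not yet at its end: the energy there lies 38.0 kcal/mol above the minimum at the product end of the path. I end on a reaction energy of -26.3 kcal/mol at B3LYP-D3(BJ)/def2-SVP in the gas phase, in electronic energy, between the minima at the two ends of the path.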